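`N#Cc1ccc(/[C:1]([CH:6]=[CH2:5])=[CH:11]/[CH:2]=[CH:4]\[CH3:9])cc1>>N#Cc1ccc([C:1](=[CH:6]/[CH3:5])/[CH:11]=[CH:2]\[CH:4]=[CH2:9])cc1`

`CCOC(=O)/[C:1]([CH:6]=[CH2:5])=[CH:11]/[CH:2]=[CH:4]\[CH3:9]>>CCOC(=O)[C:1](=[CH:6]/[CH3:5])/[CH:11]=[CH:2]\[CH:4]=[CH2:9]`

Each of the two reactions drawn here, read from left to right, is a [1,7]-sigmatropic hydrogen shift.

Both reactions share one carbon framework and one reacting hydrogen. In each reactant, the seven carbons C5, C6, C1, C11, C2, C4 and C9 form an unbranched chain in which three double bonds alternate with single bonds. C5 is a methylene end of this chain, and C9 is a methyl group that holds H9. In the same step, for both members, the H9-C5 bond forms and the H9-C9 bond breaks. C6-C5 drops to a single bond. C11-C1 drops to a single bond. C4-C2 drops to a single bond. C1-C6 rises to a double bond. C2-C11 rises to a double bond. C9-C4 rises to a double bond.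

One group is changed, the substituent on C1. In the 4-cyanophenyl member, C1 carries a benzene ring through a ring carbon, and the cyano group stands at the ring position opposite that carbon. In the ethoxycarbonyl member, C1 carries an ester group through its carbonyl carbon, and the ethyl group stands on the single-bonded oxygen. C1 lies two bonds from C5 and four bonds from C9. Each product is a triene on the same seven carbons, with a methyl group at C5, a methylene end at C9 and the substituent still on C1.

Every barrier below is an electronic energy in the gas phase; at 1.0 kcal/mol or less a gap counts as too close to call; the two barriers have one kind of zero: the reactant at its lowest located minimum; one set of geometries, from B3LYP-D3(BJ)/def2-SVP, serves both levels.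

For the 4-cyanophenyl member the barrier at B3LYP-D3(BJ)/def2-SVP is 21.7 kcal/mol, for the ethoxycarbonyl member it is 20.7 kcal/mol: the two lie 1.0 kcal/mol apart, too close to call.

At B3LYP-D3(BJ)/def2-TZVP the barrier is 23.8 kcal/mol for the 4-cyanophenyl member and 22.3 kcal/mol for the ethoxycarbonyl member, a gap of 1.5 kcal/mol with the ethoxycarbonyl member as the lower.

Set against B3LYP-D3(BJ)/def2-SVP, B3LYP-D3(BJ)/def2-TZVP moves the 4-cyanophenyl member's barrier by +2.1 kcal/mol and the ethoxycarbonyl member's by +1.6 kcal/mol; taken as the ethoxycarbonyl member's barrier less the 4-cyanophenyl member's, the gap is -1.0 kcal/mol at B3LYP-D3(BJ)/def2-SVP and -1.5 kcal/mol at B3LYP-D3(BJ)/def2-TZVP, a move of 0.5 kcal/mol.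

Among 164 counted pairs that 66 reactions of the class form, barriers move by 2.1 kcal/mol in the median, gaps by 0.2 kcal/mol, each taken without its sign; in eight of ten pairs the gap moves by 0.4 kcal/mol at most; 102 of the pairs have a gap that is called at B3LYP-D3(BJ)/def2-SVP: at B3LYP-D3(BJ)/def2-TZVP the order is kept in 89 of these, turned round in none and too close to call in 13; this pair is among those counted.

With a further pair of the class in view, the gap at B3LYP-D3(BJ)/def2-SVP stands for the gap at B3LYP-D3(BJ)/def2-TZVP, give or take 0.4 kcal/mol in eight cases of ten; a barrier by itself moves by 2.1 kcal/mol in the median, at least twice as far as a gap (0.2 kcal/mol); the 0.4 kcal/mol comes from the spread of the gaps' moves and holds nothing of the error of either level.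

Worked on this pair: a move of 0.5 kcal/mol, beyond the 0.4 kcal/mol that eight of ten keep; at B3LYP-D3(BJ)/def2-SVP the two are too close to call; at B3LYP-D3(BJ)/def2-TZVP the ethoxycarbonyl member has the lower barrier.

How often such an estimate holds was counted on some computed cases of the class; for further cases it may hold less often.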